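The question is what path the step `C/[C:6](CC#N)=[S+:7]\[O-:8].C[C:3]#[C:1]Br>>C[C@@:6]1(CC#N)[S:7][O:8][C:1](Br)=[C:3]1C` takes from its reactant end to its product end, and how high its barrier stands.

Two bonds have to be made: C6-C3 and O8-C1. C6-S7, a double bond as drawn on the left, drops to a single bond. C3-C1, a triple bond as drawn on the left, is a double bond as drawn on the right. These changes can be read off the two reactants. In `C/[C:6](CC#N)=[S+:7]\[O-:8]`, C6 carries a methyl group and a cyanomethyl group and is joined to S7; S7 bears the formal positive charge and O8, bonded to S7, bears the formal negative charge. In `C[C:3]#[C:1]Br`, C3 carries a methyl group, C1 carries the bromine, and the triple bond joins the two. C6 has to bond to C3 and O8 to C1, so a ring closes over C6, S7 and O8 of the one reactant and C3 and C1 of the other. The drawn product `C[C@@:6]1(CC#N)[S:7][O:8][C:1](Br)=[C:3]1C` holds a ring of five atoms, running C6, S7, O8, C1, C3, with the formal charges gone; the bromine stays on C1, the methyl group stays on C3, and C6 keeps its methyl and cyanomethyl groups and is now a stereocentre bonded to four different groups.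

As drawn, from left to right, this step is a 1,3-dipolar cycloaddition of a sulfine (a thiocarbonyl oxide) to an alkyne.

For the energies, barriers are counted from the complex of the two partners; unless something else is named they are given in electronic energy, in the gas phase, at B3LYP-D3(BJ)/def2-SVP. For the bonds, bond orders are Wiberg bond orders in the IAO basis.

The atoms to watch along the path are C6 and C3, and O8 and C1. 27% into the stretch of the path in which the bonds change, the electronic energy at B3LYP-D3(BJ)/def2-SVP in the gas phase stands at 20.9 kcal/mol above the complex of the two partners; C6-C3 is 2.45 Å long (bond order 0.19), O8-C1 is 2.24 Å long (0.19).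

Where does the transition state lie? The transition state lies at 37% of the stretch of the path in which the bonds change, and judged by how far the bond changes have come, the transition state is early.

How high is the barrier? The calculation gives a barrier of 22.2 kcal/mol in electronic energy above the complex of the two partners at B3LYP-D3(BJ)/def2-SVP in the gas phase. Beside it stands a barrier of 29.8 kcal/mol in electronic energy above the complex of the two partners at ωB97M-V/def2-TZVP//B3LYP-D3(BJ)/def2-SVP in the gas phase.

The path has a single stage.

Once more the eye goes to C6-C3 and O8-C1. 100% into the stretch of the path in which the bonds change, the electronic energy at B3LYP-D3(BJ)/def2-SVP in the gas phase stands at 34.0 kcal/mol below the complex of the two partners; C6-C3 is 1.66 Å long (bond order 0.92), O8-C1 is 1.39 Å long (1.03). The point at 100% of that stretch is not the path's end: its energy stands 23.7 kcal/mol above the minimum at the product end of the path. The step has a reaction energy in electronic energy between the minima at the two ends of the path at B3LYP-D3(BJ)/def2-SVP in the gas phase that comes to -57.7 kcal/mol. A basis as small as def2-SVP describes oxidised sulfur poorly. On the same geometries the more reliable ωB97M-V/def2-TZVP gives this step a reaction energy of -49.8 kcal/mol.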